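`C[N:6]=[N+:1]=[N-:5].C/[CH:9]=[CH:2]/C=O>>C[N:6]1[N:1]=[N:5][C@H:9](C)[C@H:2]1C=O`

`C[Si](C)(C)[N:6]=[N+:1]=[N-:5].C/[CH:9]=[CH:2]/C=O>>C[Si](C)(C)[N:6]1[N:1]=[N:5][C@@H:9](C)[C@@H:2]1C=O`

One class holds both reactions shown: taken from left to right as drawn, either one is a 1,3-dipolar cycloaddition of an azide to an alkene.

The two reactions differ at one place: the methyl member has a methyl group on N6, and the trimethylsilyl member has a trimethylsilyl group there. The left-hand side of each reaction holds two separate molecules. One is an azide, the chain N6, N1, N5, drawn with a positive formal charge on N1 and a negative one on N5. The other is an unsaturated aldehyde with the double bond C2-C9, the aldehyde group on C2 and a methyl group on C9. The right-hand side of each reaction holds one uncharged molecule, a ring of five atoms running N6, N1, N5, C9, C2. In both members, this ring has two bonds that the left-hand side lacks, N6-C2 and N5-C9. The drawing shows no atom pair losing its bond outright, while N6-N1 and C2-C9 each drop to a single bond. The changed group is bonded directly to N6 on both sides: to the end atom of the azide chain on the left, to a ring nitrogen on the right. N6 is thus itself an atom whose bonds change.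

Neither the level nor the medium changes: each number is a reaction energy at B3LYP-D3(BJ)/def2-SVP in the gas phase; lower means more negative or less positive, and a lower member is named only where the two differ by more than 1.0 kcal/mol; one definition serves both members: right-hand side less left-hand side, taken between the separate, relaxed molecules of the two sides; structures are not part of the comparison: reactants and products are those of B3LYP-D3(BJ)/def2-SVP, and so are the harmonic frequencies; free energy is meant at 298.15 K, with each molecule as an ideal gas at 1 atm; two molecules end as one in both reactions: translation and rotation are given up for vibration, a loss of entropy that the free energy counts and the electronic energy does not. In electronic energy, -24.1 kcal/mol is computed as the reaction energy of the methyl member, -17.2 kcal/mol as that of the trimethylsilyl member: the methyl member is lower in reaction energy by 6.9 kcal/mol. In free energy the methyl member shows a reaction energy of -7.2 kcal/mol, the trimethylsilyl member one of -0.2 kcal/mol; the two differ by 7.0 kcal/mol, with the methyl member the lower. Subtracting the methyl member's reaction energy from the trimethylsilyl member's gives the energy of a formal exchange: the trimethylsilyl member's reaction forwards, the methyl member's backwards. On going from electronic energy to free energy the reaction energy of the methyl member shifts by +16.9 kcal/mol, the one of the trimethylsilyl member by +17.0 kcal/mol; the difference reads +6.9 kcal/mol in electronic energy and +7.0 kcal/mol in free energy and so changes by 0.1 kcal/mol. Within the class (490 counted pairs from 505 reactions), a pair's difference changes by a median of 0.4 kcal/mol, against 17.6 kcal/mol for a reaction energy alone, both as sizes; in eight pairs out of ten the change is 0.7 kcal/mol or less; of 350 pairs with a lower member in electronic energy, that member is still the lower in free energy in 320, the other one in 1, and the call is too close in 29; this pair is part of that count. Given a further pair from this class, take the difference in free energy to be its value in electronic energy: within 0.7 kcal/mol of that value eight times out of ten; of the 350 ranked pairs the ranking survives in 320; for a single reaction energy the median shift is 17.6 kcal/mol, two times the difference's 0.4 kcal/mol or more; the counts compare one setting with the other and give no verdict on the harmonic treatment. This pair's own difference changes by 0.1 kcal/mol between the two settings, within the rule's 0.7 kcal/mol; in electronic energy as in free energy, the lower reaction energy belongs to the methyl member.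

How often such an estimate holds was counted on some computed cases of the class; for further cases it may hold less often.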